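In the ketene `C[CH:9]=[C:3]=O`, C9 bears the methyl group and a hydrogen and is doubly bonded to C3, which carries the ketene oxygen and no other substituent. In the carbonyl compound `COC(=O)OC[CH:8]=[O:2]`, C8 bears a hydrogen, is doubly bonded to O2 and is joined to a methylene carbon. That methylene carbon separates C8 from the carbonate group, through an oxygen atom.

As drawn, from left to right, this step is a [2+2] cycloaddition of a ketene with a carbonyl compound to a beta-lactone.

Two new bonds form, C9-C8 and C3-O2. C9-C3 and C8-O2 each drop to a single bond. C3 keeps its other oxygen as a carbonyl group, and O2 becomes the ring oxygen. The product `COC(=O)OC[C@H]1OC(=O)[C@H]1C` as drawn holds a four-membered ring.

From the structures one would expect C3 to be the most electrophilic atom present, since it carries the cumulated carbonyl. O2 should be the best donor of the pair. C8 should be electrophilic in turn, and C9 should be the nucleophilic end of the ketene. The forecaster reasoned that the two new bonds would pair complementary charges. The first contact should be O2 reaching C3, and the carbon-carbon bond should close afterward. The forecaster expected the methyl group on C9 to raise the nucleophilicity of that terminus and to leave the order of events alone. The forecaster pictured one transition state on a path in one stage. That transition state should carry C3-O2 ahead of C9-C8, and it should lie in a central position on the path. The forecaster also guessed a height for the barrier.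

The path itself can now be followed from the reactant end. For all that comes, barriers are counted from the complex of the two partners; unless something else is named they are given in electronic energy, in the gas phase, at B3LYP-D3(BJ)/def2-SVP. In the same way, bond orders are Wiberg bond orders in the IAO basis. On the rising part of the path, the atoms to watch are the two pairs that end up bonded to each other.

At 26% of the stretch of the path in which the bonds change the electronic energy at B3LYP-D3(BJ)/def2-SVP in the gas phase is 23.1 kcal/mol above the complex of the two partners, with C9-C8 at 2.27 Å (bond order 0.24), C3-O2 at 2.02 Å (0.22).

The next place to look at is the top of the climb. Where does the transition state lie? The transition state lies at 35% of the stretch of the path in which the bonds change. The blind forecast that the transition state would be central does not hold: judged by how far the bond changes have come, the transition state is early.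

How high is that saddle point? At the saddle point the calculation finds a 24.5 kcal/mol barrier in electronic energy above the complex of the two partners at B3LYP-D3(BJ)/def2-SVP in the gas phase. Right beside it comes a 26.2 kcal/mol barrier in electronic energy above the complex of the two partners at ωB97M-V/def2-TZVP//B3LYP-D3(BJ)/def2-SVP in the gas phase. As to the height, the blind forecast of 22.0 kcal/mol for the barrier in electronic energy above the complex of the two partners at B3LYP-D3(BJ)/def2-SVP in the gas phase came out 2.5 kcal/mol too low.

Do the two new bonds change together or one after the other? At the transition state, C9-C8 and C3-O2 are about equally far along. C9-C8 reaches half of its change at 43% of the stretch of the path in which the bonds change, and C3-O2 reaches half of its change at 44% of that stretch. On the sequence of the two new bonds, the blind forecast that C3-O2 would change before C9-C8 along the path stays open: the calculation does not settle it. For the shape of the path as a whole, the forecast that the path would run in one stage holds: the path runs in one stage.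

Past the saddle point, the same two pairs of atoms are worth one more look, at the last point of the stretch.

At 100% of the stretch of the path in which the bonds change the electronic energy at B3LYP-D3(BJ)/def2-SVP in the gas phase is 11.7 kcal/mol below the complex of the two partners, with C9-C8 at 1.59 Å (bond order 0.94), C3-O2 at 1.40 Å (0.97). The point at 100% of that stretch is not the path's end: its energy stands 16.3 kcal/mol above the minimum at the product end of the path. The whole path gives a reaction energy of -28.0 kcal/mol in electronic energy between the minima at the two ends of the path at B3LYP-D3(BJ)/def2-SVP in the gas phase.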